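`C[N+:4](C)(C)[N-:5][C:9](=[O:1])[c:7]1cccc(C#N)c1`

The question is how high the barrier of this step is and how its number depends on the way it is counted. In the reactant, N5 carries the negative formal charge and stands between N4, the positive nitrogen with three methyl groups, and the carbonyl carbon C9. C9 bears O1 and is joined to the ring carbon C7, and the ring has a cyano group meta to C7. The reaction as drawn is `C[N+:4](C)(C)[N-:5][C:9](=[O:1])[c:7]1cccc(C#N)c1>>C[N:4](C)C.N#Cc1ccc[c:7]([N:5]=[C:9]=[O:1])c1`. The step drawn here, read from left to right, is a Curtius-type rearrangement of an N-acyl aminimide, the carbon group passing from the acyl carbon to nitrogen as the tertiary amine leaves. As drawn, C7-N5 forms, C7-C9 and N5-N4 break, and C9-N5 rises to a double bond. The products are trimethylamine and an aryl isocyanate.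

The forecaster reasoned that a neutral tertiary amine would be a good leaving group with less drive than dinitrogen. It expected a barrier above that of an acyl azide decomposition. The forecaster expected the meta cyano group to disfavour the migration slightly. For the overall change, the forecaster reasoned that a weak nitrogen-nitrogen bond would give way to a stable amine and a strong cumulated system. It expected a downhill step, since the carbonyl should stabilise the reactant internally and the amine should be a less stable product than dinitrogen, but that inference runs backwards, as both effects would make the step less downhill.

The level is ωB97M-V/def2-TZVP//B3LYP-D3(BJ)/def2-SVP in the gas phase and the energies are given in electronic energy, unless something else is named; a barrier is counted from the reactant at its lowest located minimum. The calculation gives a barrier of 41.3 kcal/mol in electronic energy above the reactant at its lowest located minimum at ωB97M-V/def2-TZVP//B3LYP-D3(BJ)/def2-SVP in the gas phase. The blind forecast of 32.0 kcal/mol for the barrier in electronic energy above the reactant at its lowest located minimum at ωB97M-V/def2-TZVP//B3LYP-D3(BJ)/def2-SVP in the gas phase was 9.3 kcal/mol too low.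

The minimum at the reactant end of the path is a starting point of its own, and the count from it yields a barrier of 41.3 kcal/mol in electronic energy above the minimum at the reactant end of the path at ωB97M-V/def2-TZVP//B3LYP-D3(BJ)/def2-SVP in the gas phase.

The level of theory comes next. On the geometries optimised at B3LYP-D3(BJ)/def2-SVP, the saddle point's and those of the minima on both sides, the barrier in electronic energy above the reactant at its lowest located minimum in the gas phase comes to 37.7 kcal/mol at B3LYP-D3(BJ)/def2-SVP, 34.5 kcal/mol at B3LYP-D3(BJ)/def2-TZVP, 41.4 kcal/mol at PBE0-D3(BJ)/def2-SVP and 41.3 kcal/mol at ωB97M-V/def2-TZVP. One shift concerns the basis set: set against B3LYP-D3(BJ)/def2-SVP, B3LYP-D3(BJ)/def2-TZVP//B3LYP-D3(BJ)/def2-SVP lowers the barrier, counted from the reactant at its lowest located minimum, by 3.2 kcal/mol, both in electronic energy in the gas phase. Another concerns the functional: set against B3LYP-D3(BJ)/def2-SVP, PBE0-D3(BJ)/def2-SVP//B3LYP-D3(BJ)/def2-SVP raises the barrier, counted from the reactant at its lowest located minimum, by 3.7 kcal/mol, both in electronic energy in the gas phase.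

Continuum solvent comes last, in two models and two media. Going from the gas phase to a conductor-like polarizable continuum model of acetonitrile at B3LYP-D3(BJ)/def2-SVP, in electronic energy, raises the barrier, counted from the reactant at its lowest located minimum, by 4.1 kcal/mol, and going from the gas phase to the SMD (solvation model based on density) continuum model of acetonitrile at B3LYP-D3(BJ)/def2-SVP, in electronic energy, raises the barrier, counted from the reactant at its lowest located minimum, by 3.8 kcal/mol. The second medium comes with its own pair of numbers: going from the gas phase to a conductor-like polarizable continuum model of toluene at B3LYP-D3(BJ)/def2-SVP, in electronic energy, raises the barrier, counted from the reactant at its lowest located minimum, by 2.3 kcal/mol, and going from the gas phase to the SMD (solvation model based on density) continuum model of toluene at B3LYP-D3(BJ)/def2-SVP, in electronic energy, raises the barrier, counted from the reactant at its lowest located minimum, by 1.6 kcal/mol.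

What remains is where the step leads. The path ends with a -20.6 kcal/mol reaction energy in electronic energy between the minima at the two ends of the path at ωB97M-V/def2-TZVP//B3LYP-D3(BJ)/def2-SVP in the gas phase. The geometry's own level has a -25.3 kcal/mol reaction energy in electronic energy between the minima at the two ends of the path at B3LYP-D3(BJ)/def2-SVP in the gas phase. The separate molecules give a -12.4 kcal/mol reaction energy in electronic energy between the separate, relaxed molecules of the two sides at ωB97M-V/def2-TZVP//B3LYP-D3(BJ)/def2-SVP in the gas phase. The blind forecast of -15.0 kcal/mol for the reaction energy in electronic energy between the separate, relaxed molecules of the two sides at ωB97M-V/def2-TZVP//B3LYP-D3(BJ)/def2-SVP in the gas phase was 2.6 kcal/mol too low.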